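The question is how far the barrier of one reaction step differs from level to level of theory when the structures stay those of a single optimisation.

In `C[C:6](=[CH2:1])[C:7](F)=[CH2:3].C/[N:2]=[CH:9]/c1cccnc1>>C[C:6]1=[C:7](F)[CH2:3][N:2](C)[C@@H:9](c2cccnc2)[CH2:1]1`, C6 carries a methyl group and C7 a fluorine atom. These two carbons stand next to each other in the diene, with the methylene end C1 on C6 and the methylene end C3 on C7. In the imine, N2 carries a methyl group, and C9 carries one hydrogen and a pyridine ring joined through its third position. As drawn, from left to right, this step is a hetero-Diels-Alder reaction of a diene with a heterodienophile. Two bonds form, C1-C9 and C3-N2, and the product is a six-membered ring that holds N2. In that ring C6-C7 rises to a double bond, while C1-C6, C7-C3 and C9-N2 each drop to a single bond.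

The saddle point and the minima on both sides were optimised at B3LYP-D3(BJ)/def2-SVP, the geometry's own level, and every other level in this answer is a single point on those structures. At the saddle point the reacting atoms form a ring of six atoms, and the shape is endo. What does each of the other levels do to the barrier? What are the barriers themselves? And what are the reaction energies?

The setting, unless another is named: electronic energy, B3LYP-D3(BJ)/def2-SVP, the gas phase, with a barrier measured from the separated molecules.

Take the levels that keep the functional of the geometry and change the basis set. With the first of these basis sets, from B3LYP-D3(BJ)/def2-SVP to B3LYP-D3(BJ)/6-31G(d)//B3LYP-D3(BJ)/def2-SVP the barrier, counted from the separated molecules, moves by 0.3 kcal/mol: the two values count as about the same; both barriers are in electronic energy in the gas phase. With the second, from B3LYP-D3(BJ)/def2-SVP to B3LYP-D3(BJ)/def2-TZVP//B3LYP-D3(BJ)/def2-SVP the barrier, counted from the separated molecules, rises by 4.8 kcal/mol; both barriers are in electronic energy in the gas phase. Two levels with other functionals remain. For the first of them, from B3LYP-D3(BJ)/def2-SVP to B3LYP/6-31G(d)//B3LYP-D3(BJ)/def2-SVP the barrier, counted from the separated molecules, rises by 13.9 kcal/mol; both barriers are in electronic energy in the gas phase. For the remaining one, from B3LYP-D3(BJ)/def2-SVP to M06-2X/6-311+G(d,p)//B3LYP-D3(BJ)/def2-SVP the barrier, counted from the separated molecules, rises by 4.0 kcal/mol; both barriers are in electronic energy in the gas phase.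

Now the barriers themselves, in the same sequence. For the geometry's own level, the calculation gives a barrier that comes to 19.9 kcal/mol in electronic energy above the separated molecules at B3LYP-D3(BJ)/def2-SVP in the gas phase. Next comes a barrier that comes to 20.2 kcal/mol in electronic energy above the separated molecules at B3LYP-D3(BJ)/6-31G(d)//B3LYP-D3(BJ)/def2-SVP in the gas phase. Then stands a barrier that comes to 24.7 kcal/mol in electronic energy above the separated molecules at B3LYP-D3(BJ)/def2-TZVP//B3LYP-D3(BJ)/def2-SVP in the gas phase. The step also has a barrier that comes to 33.8 kcal/mol in electronic energy above the separated molecules at B3LYP/6-31G(d)//B3LYP-D3(BJ)/def2-SVP in the gas phase. The sequence closes with a barrier that comes to 23.9 kcal/mol in electronic energy above the separated molecules at M06-2X/6-311+G(d,p)//B3LYP-D3(BJ)/def2-SVP in the gas phase.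

Now the reaction energies, again in that sequence. From the two reactants to the ring, the calculation yields a -30.8 kcal/mol reaction energy in electronic energy between the separate, relaxed molecules of the two sides at B3LYP-D3(BJ)/def2-SVP in the gas phase. Next comes a -29.7 kcal/mol reaction energy in electronic energy between the separate, relaxed molecules of the two sides at B3LYP-D3(BJ)/6-31G(d)//B3LYP-D3(BJ)/def2-SVP in the gas phase. Then stands a -23.4 kcal/mol reaction energy in electronic energy between the separate, relaxed molecules of the two sides at B3LYP-D3(BJ)/def2-TZVP//B3LYP-D3(BJ)/def2-SVP in the gas phase. The step also has a -20.4 kcal/mol reaction energy in electronic energy between the separate, relaxed molecules of the two sides at B3LYP/6-31G(d)//B3LYP-D3(BJ)/def2-SVP in the gas phase. The sequence closes with a -32.2 kcal/mol reaction energy in electronic energy between the separate, relaxed molecules of the two sides at M06-2X/6-311+G(d,p)//B3LYP-D3(BJ)/def2-SVP in the gas phase.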